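A: Start with the methyl member as drawn, `C[C:4]1=[CH:3][CH2:9][S:7](=O)(=O)[C:6]1(C)C>>C[C:4]([CH:3]=[CH2:9])=[C:6](C)C.O=[S:7]=O`. S7 carries two oxygens and has two carbon neighbours. One is C9, a methylene. The other is C6, which bears two methyl groups. C6 is bonded to C4, and C4 carries the varied group and a double bond to C3. The ring of `CC1=CCS(=O)(=O)C1(C)C` is five-membered.

B: Which bonds change?

A: Two bonds break in every member, C9-S7 and C6-S7, and S7 leaves with its two oxygens as sulfur dioxide. The carbon chain that remains is the diene, `[CH2:9]=[CH:3][C:4](C)=[C:6](C)C` in this member. C9-C3 rises to a double bond, C4-C6 rises to a double bond, and C3-C4 drops to a single bond.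

B: And what differs from member to member?

A: Only the group on C4. Beside the methyl group of `C[C:4]1=[CH:3][CH2:9][S:7](=O)(=O)[C:6]1(C)C` there are the methoxy group of `CO[C:4]1=[CH:3][CH2:9][S:7](=O)(=O)[C:6]1(C)C`, the methoxycarbonyloxy group of `COC(=O)O[C:4]1=[CH:3][CH2:9][S:7](=O)(=O)[C:6]1(C)C` and the methoxymethyl group of `COC[C:4]1=[CH:3][CH2:9][S:7](=O)(=O)[C:6]1(C)C`. The methoxy and methoxycarbonyloxy groups are joined to C4 through oxygen. The methyl and methoxymethyl groups are joined to it through carbon. In all four, C4 is bonded directly to C6 and reaches C9 through C3.

B: How high is the climb for each, then?

A: For all that comes next, unless the sentence names something else, read every energy as electronic energy at ωB97M-V/def2-TZVP on geometries from B3LYP-D3(BJ)/def2-SVP in the gas phase and every barrier as measured from the minimum at the reactant end of the path. Across the four ring openings, in rising order of the barrier in electronic energy above the minimum at the reactant end of the path at ωB97M-V/def2-TZVP//B3LYP-D3(BJ)/def2-SVP in the gas phase: the methoxycarbonyloxy member, 33.4 kcal/mol; the methoxy member, 36.9 kcal/mol, and the methyl member, 37.5 kcal/mol, and the methoxymethyl member, 37.8 kcal/mol, about the same.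

B: How wide is that span?

A: The series covers a range of 4.4 kcal/mol between the lowest and the highest value of the barrier in electronic energy above the minimum at the reactant end of the path at ωB97M-V/def2-TZVP//B3LYP-D3(BJ)/def2-SVP in the gas phase in the series. Beside it stands a range of 3.5 kcal/mol between the lowest and the highest value of the barrier in electronic energy above the minimum at the reactant end of the path at B3LYP-D3(BJ)/def2-SVP in the gas phase in the series.

B: Take one other quantity at a time. What about the reaction energy?

A: For the whole loss of sulfur dioxide, in rising order of the reaction energy in electronic energy between the minima at the two ends of the path at ωB97M-V/def2-TZVP//B3LYP-D3(BJ)/def2-SVP in the gas phase: the methoxycarbonyloxy member, 10.9 kcal/mol; the methoxymethyl member, 16.4 kcal/mol, and the methyl member, 16.8 kcal/mol, about the same; the methoxy member, 17.9 kcal/mol.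

B: Now the transition state. How far has each carbon-sulfur bond come?

A: One definition for this part: by bond order is meant the Wiberg bond order in the IAO basis, by charge the IAO charge, at B3LYP-D3(BJ)/def2-SVP. Start with the bond to the carbon bearing two methyl groups: in rising order of the length of C6-S7 at the transition state: the methoxy member, 2.17 Å; the methyl member, 2.23 Å; the methoxycarbonyloxy member, 2.29 Å; the methoxymethyl member, 2.42 Å.

B: And in terms of bond order?

A: For the same bond, in rising order of the share of its change in bond order that C6-S7 has made at the transition state: the methoxy member, 44%; the methyl member, 50%, and the methoxycarbonyloxy member, 54%, about the same; the methoxymethyl member, 64%.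

B: What about the bond to the methylene?

A: C9-S7 has covered 63% of the way to its product bond order at the transition state of the methyl member, and C9-S7 has covered 65% of the way to its product bond order at the transition state of the methoxy member. Next, C9-S7 has covered 62% of the way to its product bond order at the transition state of the methoxycarbonyloxy member, and C9-S7 has covered 57% of the way to its product bond order at the transition state of the methoxymethyl member.

B: Can the two bonds be set against each other in the methoxy member?

A: Yes, at the transition state of the methoxy member, C9-S7 is further along than C6-S7.

B: Where along the path does each saddle point stand?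

A: The transition state of the methyl member is central, and the transition state of the methoxy member is central. Likewise, the transition state of the methoxycarbonyloxy member is central, while the transition state of the methoxymethyl member is late.

B: Last, the charges on the atoms of the breaking bonds. What does the calculation find on C9?

A: It has -0.30 e on C9 at the transition state of the methyl member and -0.28 e on C9 at the transition state of the methoxy member, then -0.31 e on C9 at the transition state of the methoxycarbonyloxy member and -0.33 e on C9 at the transition state of the methoxymethyl member.

B: And on C6?

A: Across the members, in rising order of the charge on C6 at the transition state: the methoxy member, -0.06 e; the methoxycarbonyloxy member, -0.02 e, and the methyl member, -0.02 e, about the same; the methoxymethyl member, 0.03 e.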